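`C=C(C(=O)OC)[C@@H]1CC[C@H](C)[C@H]2C(=C(C)C(=O)[C@@H]2[C@H](c2ccc(F)cc2)[OH:7])C1.CN(C)c1cc[n+:1]([C:8](C)=O)cc1.CC(=O)[O-:5]`

Which atom holds H7 at the transition state of this step, O7 or O5?

The drawn reaction is where to begin: `C=C(C(=O)OC)[C@@H]1CC[C@H](C)[C@H]2C(=C(C)C(=O)[C@@H]2[C@H](c2ccc(F)cc2)[OH:7])C1.CN(C)c1cc[n+:1]([C:8](C)=O)cc1.CC(=O)[O-:5]>>C=C(C(=O)OC)[C@@H]1CC[C@H](C)[C@H]2C(=C(C)C(=O)[C@@H]2[C@H](c2ccc(F)cc2)[O:7][C:8](C)=O)C1.CC(=O)[OH:5].CN(C)c1cc[n:1]cc1`.

In kind, the step is an acyl transfer from an acyl pyridinium ion to an alcohol, with a carboxylate taking the proton.

Read the drawing with care. The substrate has a five-membered ring with a ketone group in it. O7 sits on a carbon that bears a fluorophenyl ring, and that carbon joins the five-membered ring. H7 is bonded to O7. C8 is the acetyl carbon: it carries a methyl group and a carbonyl oxygen, and it is bonded to N1. That nitrogen has a formal positive charge and belongs to a pyridinium ring whose dimethylamino group stands across from it. O5 belongs to the acetate, which bears a formal negative charge. The new bonds are O7-C8 and H7-O5. The bonds lost are C8-N1 and O7-H7.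

What has to be known is how long each of these bonds is at the transition state, and how much bond each carries there. Here bond orders are Wiberg's, taken from GFN2-xTB.

Lengths need a reference. What do the breaking bonds measure on the reactant side? The optimised structure there has a C8-N1 length of 1.46 Å at the start of the path and O7-H7 measuring 0.99 Å at the path's start.

And at the transition state? The optimised structure shows 1.97 Å for O7-C8 and 1.11 Å for H7-O5 and 1.53 Å for C8-N1 and 1.32 Å for O7-H7 in the transition state.

What bonding do those distances carry? Around H7, the computation returns a bond order of 0.27 for O7-H7 and a bond order of 0.56 for H7-O5. Around C8, the same structure has a bond order of 0.33 for O7-C8 and a bond order of 0.83 for C8-N1.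

What do the new bonds measure on the product side? The products carry O7-C8 measuring 1.37 Å at the path's end and H7-O5 measuring 0.98 Å in the path's last minimum.

That leaves the energy, and a sceptic asks what the number rests on. Both geometries and energies stem from OrbMol v2, which is a neural network potential. The potential stands in for ωB97M-V/def2-TZVPD. Every electronic energy includes a correction from a small network trained on similar steps at the potential's target DFT level. For the energies, the zero is the reactant-side minimum, with gas-phase electronic energy; at the reactant end the molecules form one complex.

How high is the transition state? The computation shows an activation barrier of 9.4 kcal/mol. The start is one located arrangement of the partners, in one conformer, which need not be the lowest.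

Where does the step finish? The computed step has a -15.8 kcal/mol reaction energy, between the minima at either end, with the products together as one complex. Zero-point energy is missing from the electronic energies, while a hydrogen moves in this step. The path ends with the pyridine off the carbon, and a shallow adduct in between cannot be ruled out at the reference level.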